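`O=C(c1cccc([C:1]#[N+:8][S-:3])c1)C(F)(F)F.C[CH:5]=[CH2:6]`

C1 carries an aryl ring, and that ring holds a trifluoroacetyl group meta to C1. The trifluoromethyl group is bonded to the ketone carbon of that group. C1 is bonded to N8, and N8 to S3; the formal plus is on N8, the formal minus on S3. C1 and S3 are the two ends of this three-atom chain. On the alkene, C5 carries the methyl group and one hydrogen, and C6 is the methylene end.

Here is the step as drawn: `O=C(c1cccc([C:1]#[N+:8][S-:3])c1)C(F)(F)F.C[CH:5]=[CH2:6]>>C[C@H:5]1[S:3][N:8]=[C:1](c2cccc(C(=O)C(F)(F)F)c2)[CH2:6]1`. The step drawn here, read from left to right, is a 1,3-dipolar cycloaddition of a nitrile sulfide to an alkene.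

Reading the right side of the arrow: C1 is now bonded to C6, and S3 to C5, so each end of the chain meets one alkene carbon. Two bonds form, C1-C6 and S3-C5. C6-C5 drops to a single bond. C1-N8 is drawn triple on the left and double on the right. The formal charges are gone from the drawing. The product as drawn holds a five-membered ring of one sulfur, one nitrogen and three carbons. The methyl group ends up on the ring carbon bonded to sulfur, and that carbon is a stereocentre as drawn. The aryl ring and its trifluoroacetyl group are the same on both sides of the arrow.

Two conventions for these notes. Unless something else is named, an energy here is an electronic energy at B3LYP-D3(BJ)/def2-SVP in the gas phase, and a barrier is counted from the complex of the two partners. The bond orders are of Wiberg's kind, in the IAO basis and the charges are IAO charges.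

Atoms to watch: C1 with C6, and S3 with C5. 1% into the stretch of the path in which the bonds change, the electronic energy at B3LYP-D3(BJ)/def2-SVP in the gas phase stands at 7.1 kcal/mol above the complex of the two partners; C1-C6 is 2.69 Å long (bond order 0.05), S3-C5 is 3.11 Å long (0.05).

Where does the transition state lie? The transition state comes at 33% of the stretch of the path in which the bonds change, and judged by how far the bond changes have come, the transition state is early.

How high is it? The climb comes out as an 11.7 kcal/mol barrier in electronic energy above the complex of the two partners at B3LYP-D3(BJ)/def2-SVP in the gas phase. Beside that barrier stands a 14.1 kcal/mol barrier in electronic energy above the complex of the two partners at ωB97M-V/def2-TZVP//B3LYP-D3(BJ)/def2-SVP in the gas phase. The path has a single stage.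

Where do C1-C6 and S3-C5 stand at the far side of the stretch? 99% into the stretch of the path in which the bonds change, the electronic energy at B3LYP-D3(BJ)/def2-SVP in the gas phase stands at 30.9 kcal/mol below the complex of the two partners; C1-C6 is 1.55 Å long (bond order 0.97), S3-C5 is 2.12 Å long (0.86).

At 99% of that stretch the path is not yet at its end: the energy there lies 8.6 kcal/mol above the minimum at the product end of the path. The step carries a reaction energy of -39.5 kcal/mol in electronic energy between the minima at the two ends of the path at B3LYP-D3(BJ)/def2-SVP in the gas phase. B3LYP-D3(BJ)/def2-SVP puts this step's reaction energy too high: on the same geometries ωB97M-V/def2-TZVP gives -49.5 kcal/mol.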